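Open your notes at this drawing, the 2-furyl member of today's series: `C/[N+:5]([CH2-:9])=[CH:4]/C.C[C:1]#[C:2]c1ccco1>>C[N:5]1[CH2:9][C:1](C)=[C:2](c2ccco2)[C@H:4]1C`. What sits on the reacting atoms? Start with the azomethine ylide `[CH2-:9]/[N+:5](C)=[CH:4]\C`. C9 is a bare methylene end, C4 bears a methyl group and a hydrogen, and N5 between them bears a methyl group of its own. Now the alkyne `C[C:1]#[C:2]c1ccco1`. C1 bears a methyl group, and C2 bears the furan ring.

What has to happen? Two bonds form, C4-C2 and C9-C1, and the reacting atoms make a ring of five atoms at the transition state. C4-N5 drops to a single bond. The product `C[C:1]1=[C:2](c2ccco2)[C@@H:4](C)[N:5](C)[CH2:9]1` is a ring of five atoms as drawn, with a double bond between C1 and C2 and with N5 in the ring.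

What differs from member to member? You keep the same ylide and the same methyl group on C1 all the way through. Only the group on C2 changes, and C2 is itself a reacting atom. The isopropyl member carries the alkyne `CC#CC(C)C`, the propyl member carries `CC#CCCC`, and the 3-furyl member carries `CC#Cc1ccoc1`. You can check the labels on one of them: `C/[N+:5]([CH2-:9])=[CH:4]/C.CC(C)[C:2]#[C:1]C>>CC(C)[C:2]1=[C:1](C)[CH2:9][N:5](C)[C@@H:4]1C`. They mean the same thing there, with the varied group on C2 and the methyl group on C1.

Sort the four by what you see. Two members have a furan ring on C2. In the 2-furyl member the ring carbon bonded to C2 is also bonded to the ring oxygen. In the 3-furyl member one ring carbon stands between that atom and the oxygen. The other two members have a saturated chain on C2. In the propyl member the carbon bonded to C2 is a methylene, and in the isopropyl member that carbon bears two methyl groups.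

What would you guess from the drawings alone? The forecaster reasoned that both furyl rings would conjugate with the triple bond and would pull the alkyne's empty orbital down toward the ylide. The forecaster expected that the 2-furyl member would have the lowest barrier because attachment next to the ring oxygen should give the strongest conjugation. The 3-furyl ring should conjugate less well and should sit slightly higher. The alkyl groups would give no conjugative help, and their barriers should lie above both furyl members. The forecaster reasoned that the propyl chain could rotate away from the methyl group on C4, while the two methyl groups of the isopropyl group would press on the closing C4-C2 bond and make that member the hardest case.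

Time to bring in the calculation. Unless something else is named, barriers are counted from the separated molecules and given in electronic energy, in the gas phase, at ωB97M-V/def2-TZVP//B3LYP-D3(BJ)/def2-SVP.

How do the four barriers line up? The blind forecast that the barriers would rise in the order the 2-furyl member, the 3-furyl member, the propyl member and the isopropyl member holds as far as the calculation tells them apart: in rising order of the barrier in electronic energy above the separated molecules at ωB97M-V/def2-TZVP//B3LYP-D3(BJ)/def2-SVP in the gas phase: the 2-furyl member, 1.4 kcal/mol; the 3-furyl member, 4.1 kcal/mol, and the isopropyl member, 4.4 kcal/mol, and the propyl member, 4.7 kcal/mol, about the same. Across the whole set, the calculation spans a range of 3.3 kcal/mol between the lowest and the highest value of the barrier in electronic energy above the separated molecules at ωB97M-V/def2-TZVP//B3LYP-D3(BJ)/def2-SVP in the gas phase in the series.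

Which other quantity changes from member to member? Take the reaction energy. In rising order of the reaction energy in electronic energy between the separate, relaxed molecules of the two sides at ωB97M-V/def2-TZVP//B3LYP-D3(BJ)/def2-SVP in the gas phase: the 2-furyl member, -85.1 kcal/mol; the 3-furyl member, -83.9 kcal/mol, and the propyl member, -83.2 kcal/mol, about the same; the isopropyl member, -80.8 kcal/mol.

Now turn to the transition state itself, and begin with the distances. What about C4-C2? In rising order of the length of C4-C2 at the transition state: the propyl member, 2.46 Å, and the isopropyl member, 2.47 Å, about the same; the 3-furyl member, 2.55 Å, and the 2-furyl member, 2.58 Å, about the same. And what about C9-C1? In rising order of the length of C9-C1 at the transition state: the 3-furyl member, 2.36 Å, and the 2-furyl member, 2.39 Å, about the same; the isopropyl member, 2.47 Å, and the propyl member, 2.47 Å, about the same.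

Next come the bond orders. The bond orders are of Wiberg's kind, in the IAO basis, at B3LYP-D3(BJ)/def2-SVP. For the two rings, the two forming bonds have made 20% of their change in bond order on average at the transition state of the 2-furyl member, and the two forming bonds have made 22% of their change in bond order on average at the transition state of the 3-furyl member. For the two chains, the two forming bonds have made 22% of their change in bond order on average at the transition state of the isopropyl member, and the two forming bonds have made 22% of their change in bond order on average at the transition state of the propyl member. The transition state is early in all four members.

How evenly do the two bonds change? In rising order of the synchronicity at the transition state: the 2-furyl member, 0.82, and the 3-furyl member, 0.83, about the same; the isopropyl member, 0.98, and the propyl member, 0.98, about the same.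

Look at the two chains on their own. At the transition state of the isopropyl member, C9-C1 and C4-C2 are about equally far along, and at the transition state of the propyl member, C9-C1 and C4-C2 are about equally far along.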